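Which bonds have to be made and broken, label by label, in `[H]/[N:3]=[CH:5]/C(=C)C.C[CH:6](N)[NH2:7]>>[H]/[N:7]=[C:6](\C)N.C=C(C)[CH2:5][NH2:3]`? In this step a carbon-hydrogen bond forms, a hydrogen-nitrogen bond forms, a carbon-hydrogen bond breaks, a hydrogen-nitrogen bond breaks, a carbon-nitrogen single bond becomes a double bond and a carbon-nitrogen double bond becomes a single bond; the steps of its class, steps that start from two molecules, taken from a public data set and computed anew, all share this pattern of bonds between the same elements. The class takes in which changing bonds share an atom and leaves out all else in a structure; in size the members go up to 9 non-hydrogen atoms.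

The bonds to make are H6-C5 and H7-N3, and the bonds to break are C6-H6 and N7-H7. H6 passes from C6 to C5, and H7 passes from N7 to N3.

What does each molecule bring to these atoms? `[H]/[N:3]=[CH:5]/C(=C)C` is an imine: N3 carries one hydrogen and a double bond to C5, and C5 carries one hydrogen and an isopropenyl group. `C[CH:6](N)[NH2:7]` is a geminal diamine: C6 carries a methyl group, H6, N7 and a second amino group, and N7 carries H7 and one further hydrogen.

What becomes of the two carbon-nitrogen bonds? C6-N7 rises to a double bond, and C5-N3 drops to a single bond.

How are the reacting atoms linked at the saddle point? They form a ring of six atoms, in the order C5, N3, H7, N7, C6, H6.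

What is new in the products? C6 now stands in the amidine `[H]/[N:7]=[C:6](\C)N`, double-bonded to N7. In the amine `C=C(C)[CH2:5][NH2:3]`, C5 is a methylene carbon bearing the former H6, and N3 is an amino nitrogen bearing the former H7.

Counted from the separated molecules: electronic energies, gas phase, geometries from B3LYP-D3(BJ)/def2-SVP throughout. Between B3LYP/def2-SVP and B3LYP-D3(BJ)/def2-SVP this step's barrier moves by -7.3 kcal/mol: from 33.4 kcal/mol to 26.1 kcal/mol. The class's own record, 33 steps computed alike: a median move of -5.6 kcal/mol, eight of ten from -6.7 kcal/mol to -4.8 kcal/mol: this step lies under the lower end of that span. For a next step computed alike expect the barrier at B3LYP-D3(BJ)/def2-SVP within 1.1 kcal/mol of its barrier at B3LYP/def2-SVP plus the class's median: the sum lay that near in eight of ten or more of the steps counted. This step itself: 33.4 kcal/mol at B3LYP/def2-SVP against 26.1 kcal/mol at B3LYP-D3(BJ)/def2-SVP, 7.3 kcal/mol apart; with the median added 27.8 kcal/mol, 1.7 kcal/mol apart: outside the allowance. The 33 steps counted include this step.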